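Start with what sits where in `C/[N:7]=[CH:3]/C.C[C:6](=O)[NH2:9]>>C[N:7]([C:6](C)=O)[CH:3](C)[NH2:9]`. In the imine, C3 carries a methyl group and one hydrogen, N7 carries a methyl group, and the double bond joins C3 and N7. In the amide, C6 carries a methyl group and the carbonyl oxygen, and N9 is bonded to C6 and carries two hydrogens. Now read across to the product. C3-N9 forms, N7-C6 forms, C6-N9 breaks, and C3-N7 drops to a single bond. So the acetyl group has moved from N9 to N7, and N9 ends up on C3 with its two hydrogens. At the saddle point the reacting atoms C3, N7, C6 and N9 form a ring of four atoms.

Note for later: the saddle point and the minima on both sides were optimised at B3LYP-D3(BJ)/def2-SVP, and every other level here is a single point on those geometries. The level is B3LYP-D3(BJ)/def2-SVP in the gas phase and the energies are given in electronic energy, unless something else is named; a barrier is counted from the separated molecules. How high does this saddle point lie above the two molecules? And how far does that number differ from level to level?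

The calculation places it at a 48.6 kcal/mol barrier in electronic energy above the separated molecules at B3LYP-D3(BJ)/def2-SVP in the gas phase. Next comes B3LYP/def2-SVP, which shares its basis set with the level of the geometries. On those geometries the calculation yields a 56.0 kcal/mol barrier in electronic energy above the separated molecules at B3LYP/def2-SVP//B3LYP-D3(BJ)/def2-SVP in the gas phase. Set against B3LYP-D3(BJ)/def2-SVP, B3LYP/def2-SVP//B3LYP-D3(BJ)/def2-SVP raises the barrier, counted from the separated molecules, by 7.4 kcal/mol, both in electronic energy in the gas phase. Then the other functional and the other basis set, M06-2X/def2-TZVP. On the same geometries the result is a 52.4 kcal/mol barrier in electronic energy above the separated molecules at M06-2X/def2-TZVP//B3LYP-D3(BJ)/def2-SVP in the gas phase. Set against B3LYP-D3(BJ)/def2-SVP, M06-2X/def2-TZVP//B3LYP-D3(BJ)/def2-SVP raises the barrier, counted from the separated molecules, by 3.9 kcal/mol, both in electronic energy in the gas phase.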